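A: On seeing `C=C=C(O)C1(C)CO1` go to `[H]/[O+]=[C-]/C(=C)C1(C)CO1`, the forecaster thought of a shift of a carbon substituent from one carbon to its neighbour. Read it off the labelled reaction, `C=[C:6]=[C:9]([OH:5])[C:3]1(C)CO1>>[H]/[O+:5]=[C-:9]/[C:6](=C)[C:3]1(C)CO1`. C3 is the quaternary carbon that carries the methyl group and belongs to the three-membered oxygen ring. It starts on C9, the carbon that bears the hydroxyl group, and it ends on C6.

B: In terms of bonds, then, C3-C9 breaks and C3-C6 forms. What is left at C9 in the product as drawn?

A: Only O5 and C6 as neighbours, with a formal negative charge on C9 and a formal positive charge on O5. The forecaster pictured that product as a high-energy species made from a stable starting material. It reasoned that the barrier would have to contain the energy gap to the product and the cost of the shift itself on top.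

B: Did the forecaster see anything that would ease the shift?

A: The forecaster thought that the hydroxyl group would help the emerging centre at C9. It judged that this help would not make up for the cost of the product. It also argued that a carbon group should migrate less willingly than a hydrogen, since the migrating carbon would have to keep its three other bonds while bridging.

B: And the geometry of the saddle point?

A: The forecaster reasoned that a transition state leading to a product of much higher energy should look like that product. It expected C3 to sit unevenly between the two carbons, and it expected the new bond to be close to its final length while the old one would be clearly stretched.

B: Good. Geometry before energy, please. Where do the two bonds stand at the ends of the path?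

A: The optimised structures have C3-C9 measuring 1.51 Å at the reactant end of the path and C3-C6 measuring 1.51 Å at the product end of the path. For the saddle point itself, take the new bond: the calculation finds C3-C6 measuring 1.91 Å at the transition state.

B: Concerning that distance, the forecast of 1.70 Å for C3-C6 came out 0.21 Å too short. What about the bond that is given up?

A: The same structure shows C3-C9 measuring 1.91 Å. The forecast of 1.95 Å for C3-C9 came out 0.04 Å too long, which counts as a hit.

B: Three of the four labelled atoms, C3, C6 and C9, make the ring at that point, and O5 lies outside it. How do you count the progress of the bonds?

A: A convention is needed here: by bond order is meant the Wiberg bond order in the IAO basis, by charge the IAO charge, at B3LYP-D3(BJ)/def2-SVP. On that footing the bridge carries a bond order of 0.45 for C3-C6 at the transition state and a bond order of 0.43 for C3-C9. The two bonds that only change their order show a bond order of 1.12 for C9-O5 and a bond order of 1.51 for C9-C6.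

B: And as shares of the whole change?

A: C3-C6 has made 46% of its change in bond order, and C3-C9 has made 57% of its change in bond order. Over both, the two forming and breaking bonds have made 52% of their change in bond order on average. The analysis also yields a synchronicity of 0.90 at the transition state, and the path has a single stage.

B: As to where the saddle point lies along the way, the blind forecast that the transition state would be late does not hold: the transition state is central. Does the charge at C9 move?

A: The population analysis assigns a charge of 0.14 e on C9 at the reactant end of the path and then a charge of -0.07 e on C9 at the transition state.

B: Now the energies. Which convention applies?

A: For everything that comes now, the level is M06-2X/def2-TZVP//B3LYP-D3(BJ)/def2-SVP in the gas phase and the energies are given in electronic energy, unless something else is named; a barrier is counted from the minimum at the reactant end of the path. The two minima are separated by a reaction energy in electronic energy between the minima at the two ends of the path at M06-2X/def2-TZVP//B3LYP-D3(BJ)/def2-SVP in the gas phase that comes to 24.3 kcal/mol.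

B: And the climb to the three-membered bridge?

A: The computed profile has a barrier of 65.7 kcal/mol in electronic energy above the minimum at the reactant end of the path at M06-2X/def2-TZVP//B3LYP-D3(BJ)/def2-SVP in the gas phase.

B: On the height, the blind forecast of 65.0 kcal/mol for the barrier in electronic energy above the minimum at the reactant end of the path at M06-2X/def2-TZVP//B3LYP-D3(BJ)/def2-SVP in the gas phase came out 0.7 kcal/mol too low, which counts as a hit.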